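`C/[N+:8]([O-:5])=[CH:7]/c1cccs1.[CH:3]#[CH:4]`

How far does one group on C7 move the barrier of this ring closure? I start from the drawing of the 2-thienyl member: `C/[N+:8]([O-:5])=[CH:7]/c1cccs1.[CH:3]#[CH:4]>>C[N:8]1[O:5][CH:4]=[CH:3][C@H:7]1c1cccs1`. Now the acetyl member: `CC(=O)/[CH:7]=[N+:8](/C)[O-:5].[CH:3]#[CH:4]>>CC(=O)[C@@H:7]1[N:8](C)[O:5][CH:4]=[CH:3]1`.

I read the labels. C7 is joined to N8 by a double bond, and N8 carries O5 and a methyl group. C3 and C4 are the two carbons of the partner `[CH:3]#[CH:4]`. C7-C3 forms. O5-C4 forms. The ring that closes holds C7, N8, O5, C4 and C3. C7-N8 drops to a single bond, and C3-C4 drops from a triple to a double bond.

The one change is the group on C7: a 2-thienyl group in one member, an acetyl group in the other. That group stands on an atom that gains a bond. So I have four questions. How high is each barrier? What happens at C7-C3, the bond on the changed atom? What happens at O5-C4, at the other end of the ring? Where does each member end up?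

I fix the ground rules now. The setting, unless another is named: electronic energy, ωB97M-V/def2-TZVP//B3LYP-D3(BJ)/def2-SVP, the gas phase, with a barrier measured from the complex of the two partners. I take the barrier next. In the calculation, going from the acetyl member to the 2-thienyl member raises the barrier in electronic energy above the complex of the two partners at ωB97M-V/def2-TZVP//B3LYP-D3(BJ)/def2-SVP in the gas phase by 6.0 kcal/mol, from 16.4 kcal/mol to 22.4 kcal/mol.

Now I look inside the two transition states. I need one convention for that: by bond order is meant the Wiberg bond order in the IAO basis, at B3LYP-D3(BJ)/def2-SVP. I take the new bond on C7 and then the one at O5. The 2-thienyl structure has lengths of 2.19 Å for C7-C3 and 2.04 Å for O5-C4 at the transition state of the 2-thienyl member. The acetyl structure has lengths of 2.18 Å for C7-C3 and 2.07 Å for O5-C4 at the transition state of the acetyl member. I set the two side by side, bond progress included. The two members are about the same in the C7-C3 distance, the mean share of their change in bond order that the two forming bonds have made and the synchronicity, all at the transition state.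

Where on the path does each saddle point stand? The transition state is early in both members.

That leaves the end of the step. Both products hold the same ring, with the varied group still on C7. The reaction energy in electronic energy between the minima at the two ends of the path at ωB97M-V/def2-TZVP//B3LYP-D3(BJ)/def2-SVP in the gas phase for the acetyl member, -46.0 kcal/mol, is lower than that for the 2-thienyl member, -38.6 kcal/mol.

One last pair belongs beside the barriers I began with. The calculation also has a barrier for the acetyl member of 14.1 kcal/mol in electronic energy above the complex of the two partners at B3LYP-D3(BJ)/def2-SVP in the gas phase. Beside it stands a barrier for the 2-thienyl member of 20.8 kcal/mol in electronic energy above the complex of the two partners at B3LYP-D3(BJ)/def2-SVP in the gas phase.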